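The reactant is `[H]/[N:4]=[CH:2]/[CH:9](N)[C:1](N)(O)[OH:8]`. C1 carries an amino group and two hydroxyl groups, and one of these hydroxyl groups is O8 with its hydrogen H8. C1 is bonded to C9, which bears an amino group of its own and is joined to C2. C2 is the carbon of an imine, doubly bonded to N4, and N4 holds one hydrogen.

Which bonds must change to reach `N[C:1](O)=[O:8]` and `N/[CH:9]=[CH:2]/[NH2:4]`? The hydrogen H8 moves across: O8-H8 breaks and N4-H8 forms. The molecule falls into two parts where C1-C9 breaks. On the side of C1, the bond C1-O8 rises to a double bond. On the other side, C2-C9 rises to a double bond and N4-C2 drops to a single bond. That makes six bonds that change in one step.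

What shape does the saddle point take? The reacting atoms N4, C2, C9, C1, O8 and H8 form a ring of six atoms there.

At which level were the geometries found? The saddle point and the minima on both sides of it were optimised at B3LYP-D3(BJ)/def2-SVP in the gas phase, and every other level named below is a single point on those geometries. One convention goes ahead of the energies: unless something else is named, an energy here is an electronic energy at B3LYP-D3(BJ)/def2-SVP in the gas phase, and a barrier is counted from the minimum at the reactant end of the path.

How high is the barrier at the level of the geometries, and what does each of the other three levels make of it? The calculation gives the following: on the geometries optimised at B3LYP-D3(BJ)/def2-SVP, the saddle point's and those of the minima on both sides, the barrier in electronic energy above the minimum at the reactant end of the path in the gas phase comes to 21.7 kcal/mol at B3LYP-D3(BJ)/def2-SVP, 21.4 kcal/mol at B3LYP/def2-SVP, 27.1 kcal/mol at M06-2X/def2-TZVP and 27.1 kcal/mol at ωB97M-V/def2-TZVP.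

Where do the two ends of the path lie relative to each other? At the level of the geometries the calculation gives a reaction energy in electronic energy between the minima at the two ends of the path at B3LYP-D3(BJ)/def2-SVP in the gas phase that comes to -14.6 kcal/mol. With the dispersion term left out it gives a reaction energy in electronic energy between the minima at the two ends of the path at B3LYP/def2-SVP//B3LYP-D3(BJ)/def2-SVP in the gas phase that comes to -17.3 kcal/mol. The third level gives a reaction energy in electronic energy between the minima at the two ends of the path at M06-2X/def2-TZVP//B3LYP-D3(BJ)/def2-SVP in the gas phase that comes to -10.8 kcal/mol. The fourth gives a reaction energy in electronic energy between the minima at the two ends of the path at ωB97M-V/def2-TZVP//B3LYP-D3(BJ)/def2-SVP in the gas phase that comes to -10.2 kcal/mol.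

What does the dispersion term do to the barrier? According to the calculation, at B3LYP-D3(BJ)/def2-SVP, in electronic energy, the D3(BJ) dispersion term moves the barrier, counted from the minimum at the reactant end of the path, by 0.3 kcal/mol, which counts as about the same.

How does the barrier move when the level of the geometries is left for one of the two remaining levels? For the one, going from B3LYP-D3(BJ)/def2-SVP to M06-2X/def2-TZVP//B3LYP-D3(BJ)/def2-SVP, in electronic energy in the gas phase, raises the barrier, counted from the minimum at the reactant end of the path, by 5.4 kcal/mol. For the other, going from B3LYP-D3(BJ)/def2-SVP to ωB97M-V/def2-TZVP//B3LYP-D3(BJ)/def2-SVP, in electronic energy in the gas phase, raises the barrier, counted from the minimum at the reactant end of the path, by 5.4 kcal/mol.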